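A: Read the reactant `C[C:9](C)([CH:4]=O)/[C:5](N)=[CH:8]/N` as drawn. C9 is quaternary, with two methyl groups, the formyl carbon C4 and the alkene carbon C5 on it. C5 bears an amino group and is doubly bonded to C8, which bears an amino group and one hydrogen.

B: And the product?

A: `C[C:9](C)=[C:5](N)[C@@H:8](N)[CH:4]=O`. The formyl group sits on C8, which has four single bonds there. C9-C4 breaks and C4-C8 forms. C9-C5 rises to a double bond, and C5-C8 drops to a single bond.

B: So C4, C9, C5 and C8 make a ring of four atoms at the saddle point. What would one expect of it from the structures alone?

A: A forecaster who saw only the structures expected the amino group on C5 to push electron density onto C8. It reasoned that C8 could then attack the carbonyl carbon C4. The forecaster thought that the two amino groups would let the three-carbon unit carry charge while C4 was loosened. It reasoned that the quaternary carbon would push the formyl group off. The forecaster concluded that C9-C4 should be the further advanced bond, and it expected the new contact to be the longer of the two.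

B: What did it think about the cost?

A: The forecaster argued that a thermal shift of a carbon group over three atoms would lack a good orbital match. It expected a four-centre arrangement to make the barrier large.

B: Then the geometry. How long are the two bonds to C4?

A: In the optimised saddle point, C4-C8 at the transition state, 1.75 Å, and C9-C4, 1.77 Å, are about the same.

B: Against the forecast lengths?

A: On the forming bond: the blind forecast of 2.25 Å for C4-C8 at the transition state came out 0.50 Å too long. On the breaking bond: the forecast of 2.10 Å for C9-C4 came out 0.33 Å too long.

B: Lengths alone do not say how far a bond has changed. What is your measure?

A: A word on terms: by bond order is meant the Wiberg bond order in the IAO basis, by charge the IAO charge, at B3LYP-D3(BJ)/def2-SVP on the data set's geometries. The calculation gives a C4-C8 bond order of 0.65 at the transition state and a C9-C4 bond order of 0.63.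

B: And as shares of each bond's change?

A: On how far each has come: C4-C8 has made 69% of its change in bond order, and C9-C4 has made 34% of its change in bond order. On the two changing bonds: the blind forecast that C9-C4 would be further along than C4-C8 at the transition state does not hold: at the transition state, C9-C4 is less advanced than C4-C8.

B: What of the two bonds inside the three-carbon unit?

A: The calculation gives a C9-C5 bond order of 1.09 at the transition state and a C5-C8 bond order of 1.07.

B: Does the formyl carbon carry charge there?

A: The analysis finds C4 with a charge of 0.18 e, beside C9 with a charge of -0.03 e and C8 with a charge of -0.09 e.

B: Which side does the saddle point look like?

A: On the mean: on average the two forming and breaking bonds stand at 51% of their change in bond order. By the calculation, the transition state is central.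

B: Now the energies. State the convention.

A: For the energies, what follows is electronic energy at B3LYP-D3/TZVP in the gas phase wherever nothing else is named, with each barrier counted from the reactant as the data set optimised it on its own. The energies are the RGD1 data set's own, at B3LYP-D3/TZVP; the set assigned the saddle point to this reaction with a trained classifier and reports no path followed from it at a DFT level; bond orders and charges are ours, at B3LYP-D3(BJ)/def2-SVP on the data set's geometries.

B: How high is the climb?

A: The calculation gives a 37.8 kcal/mol barrier in electronic energy at B3LYP-D3/TZVP in the gas phase (above the reactant as the data set optimised it on its own). On the barrier: the blind forecast of 38.0 kcal/mol for the barrier in electronic energy at B3LYP-D3/TZVP in the gas phase (above the reactant as the data set optimised it on its own) came out 0.2 kcal/mol too high, which counts as a hit.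

B: How do the two sides compare?

A: The calculation gives a reaction energy of 1.7 kcal/mol in electronic energy at B3LYP-D3/TZVP in the gas phase (between the molecules of the two sides, each as the data set optimised it on its own).

B: And the way back?

A: For the back reaction the calculation gives a 36.1 kcal/mol reverse barrier in electronic energy at B3LYP-D3/TZVP in the gas phase (above the product as the data set optimised it on its own).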